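On seeing `[H]/N=[C:6](/N)[N:3](O)[N:2]=[O:5]` beside `[H]/N=[C:6](/N)[O:5]/[N:2]=[N:3]/O`, the forecaster thought of a shift of the amidine carbon from one end of a three-atom unit to the other. The drawn structures show what must happen. C6 is attached to N3 in the reactant and to O5 in the product. N3-C6 breaks and C6-O5 forms. N3 is tied to N2 and N2 to O5, so the reacting atoms close a ring of four atoms at the transition state.

How high would such a crossing lie? The forecaster reasoned that a four-centre shift carries a penalty from its small ring. It reasoned also that two features would soften the cost. The migrating carbon bears two nitrogen substituents, one of them doubly bonded, and the forecaster thought that it could take on amidinium character as its bond to nitrogen lengthens. The lone pairs on the departing nitrogen and on the receiving oxygen were expected to steady a polarised, ion-pair-like arrangement. The hydroxyl group was thought to make the nitrogen that carries it a better leaving atom. The forecaster concluded that these features would reduce the penalty but could not remove it.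

What should the geometry be? The forecaster pictured a polar bridging carbon, and it reasoned that both partial bonds would therefore be long. It expected the carbon to sit roughly midway between the two heteroatoms, so the same length was guessed for both bonds.

Where on the path should the saddle point lie? The forecaster judged the breaking and the forming bond to be alike in strength, and it thought that both would be about equally advanced there. It expected a central transition state.

Now the calculation, starting with the geometry. The optimised reactant has N3-C6 measuring 1.46 Å at the reactant end of the path. The saddle point carries a single imaginary frequency of 352i cm-1. In that structure the breaking bond appears as N3-C6 measuring 1.98 Å at the transition state. The forecast of 1.95 Å for N3-C6 was 0.03 Å too short, which counts as a hit.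

The other partial bond of the ring is the new one to oxygen. The computed saddle point shows C6-O5 measuring 2.16 Å, against C6-O5 measuring 1.42 Å at the product end of the path. On this distance, the blind forecast of 1.95 Å for C6-O5 at the transition state was 0.21 Å too short.

What does the motion across the saddle point consist of? In the analysis of the mode, N3-C6 makes up 53% of the stretching of the two forming and breaking bonds in the imaginary mode, and C6-O5 makes up 47% of the stretching of the two forming and breaking bonds in the imaginary mode.

How does the charge sit on the ring atoms? A word on definitions comes in here: charges are IAO charges and bond orders are Wiberg bond orders in the IAO basis, at B3LYP-D3(BJ)/def2-SVP. The migrating carbon goes from a charge of 0.33 e on C6 at the reactant end of the path to a charge of 0.37 e on C6 at the transition state. The receiving oxygen goes from a charge of -0.35 e on O5 at the reactant end of the path to a charge of -0.42 e on O5 at the transition state. For the nitrogen that is left, the values are a charge of 0.13 e on N3 at the reactant end of the path and a charge of 0.03 e on N3 at the transition state.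

How high is the crossing? For the energies, the level is ωB97M-V/def2-TZVP//B3LYP-D3(BJ)/def2-SVP in the gas phase and the energies are given in electronic energy, unless something else is named; a barrier is counted from the minimum at the reactant end of the path. Between the two minima the calculation finds a reaction energy of -7.4 kcal/mol in electronic energy between the minima at the two ends of the path at ωB97M-V/def2-TZVP//B3LYP-D3(BJ)/def2-SVP in the gas phase. The climb from the reactant comes out as a barrier in electronic energy above the minimum at the reactant end of the path at ωB97M-V/def2-TZVP//B3LYP-D3(BJ)/def2-SVP in the gas phase that comes to 35.0 kcal/mol. The blind forecast of 35.0 kcal/mol for the barrier in electronic energy above the minimum at the reactant end of the path at ωB97M-V/def2-TZVP//B3LYP-D3(BJ)/def2-SVP in the gas phase was exactly right, which counts as a hit.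

How do the bonds stand at the top? The two bonds of the ring that only change their order are N3-N2 with a bond order of 1.60 at the transition state and N2-O5 with a bond order of 1.33. Of the two bonds to carbon, N3-C6 has made 61% of its change in bond order, while C6-O5 has made 26% of its change in bond order. The breaking bond is thus ahead of the forming one, against the forecaster's guess that both would be about equally advanced. On average the two forming and breaking bonds stand at 44% of their change in bond order. As to where that puts the saddle point on the path, the blind forecast that the transition state would be central holds: the transition state is central.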